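Reading `C[c:2]1[n:8][nH][c:1](O)[cH:7]1>>C[C:2]1=[CH:7][C:1]2(O)N[N:8]12` as drawn: a hydroxyl group sits on C1, a methyl group on C2, and C7, the ring carbon between them, carries one hydrogen. A class here gathers steps in which the same bonds change; in this step a carbon-nitrogen bond forms, an aromatic carbon-carbon bond becomes a double bond, an aromatic carbon-carbon bond becomes a single bond, two aromatic carbon-nitrogen bonds become single bonds and an aromatic nitrogen-nitrogen bond becomes a single bond; its fellow members are steps that start from one molecule, from two public data sets, recomputed here. In the steps of one class the same bonds change and the same ones share an atom; the members have at most 10 non-hydrogen atoms. The reactant is a pyrazole: a five-membered aromatic ring of three carbons and two adjacent nitrogens. Round the ring, C2 is bonded to N8, N8 to the nitrogen that carries a hydrogen, that nitrogen to C1, C1 to C7, and C7 back to C2. N8 bears no hydrogen and no substituent. C1 and N8 are unbonded in the reactant, and the hydrogen-bearing nitrogen is their common neighbour. In the step, C1-N8 forms across the ring. C1-C7 drops to a single bond, C2-N8 drops to a single bond, and C2-C7 rises to a double bond. The product is a fused bicycle: a three-membered ring of one carbon and two nitrogens shares a bond with a four-membered ring of three carbons and one nitrogen. That shared bond is the new one, C1-N8. C1 now bears four single bonds: to the hydroxyl oxygen, to C7 and to both nitrogens. N8 has three single bonds, to C1, to C2 and to the other nitrogen. In this class one molecule passes through the saddle point; its barriers here are measured from the minimum at the reactant end of the path, at B3LYP-D3(BJ)/def2-SVP, on that level's own geometries and harmonic frequencies, the gas ideal at 1 atm, 298.15 K. From electronic to Gibbs free energy a barrier adds three changes: zero-point energy, thermal enthalpy, and entropy times minus the temperature. This step's barrier is 93.6 kcal/mol in electronic energy and 91.3 kcal/mol in free energy: a correction of -2.3 kcal/mol. 54 steps of the class are counted: their median correction is -2.9 kcal/mol, and four of five run from -3.5 kcal/mol to -1.8 kcal/mol; this step's correction lies inside that range. On a further step of the class take 2.9 kcal/mol off the electronic barrier and keep a margin of 1.1 kcal/mol: that held in at least four of five counted steps. What the median correction gives here, 90.7 kcal/mol, misses the computed 91.3 kcal/mol by 0.6 kcal/mol: inside the margin.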